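`COc1cccc([C:6]2=[CH:5][C:1](=[O:3])[C:4](=[O:9])[O:7]2)c1`

A phenyl ring with a methoxy group meta to its point of attachment sits on C6, one of the reacting atoms of the five-membered ring in `COc1cccc([C:6]2=[CH:5][C:1](=[O:3])[C:4](=[O:9])[O:7]2)c1>>COc1cccc([C:6]([CH:5]=[C:1]=[O:3])=[O:7])c1.[C-:4]#[O+:9]`. The step drawn here, read from left to right, is a loss of carbon monoxide from a furan-2,3-dione to an alpha-oxoketene. The ring of the reactant holds five atoms, in the sequence O7, C4, C1, C5 and C6. C4 is a lactone carbonyl carbon: it carries O9 through a double bond and is singly bonded to the ring oxygen O7 and to C1. C1 is a ketone carbon, double-bonded to O3 and flanked by C4 and C5. C5 bears a hydrogen and is double-bonded to C6, and C6 bears the methoxyphenyl group and O7. Two bonds break in the step: O7-C4 and C4-C1. C4 leaves with O9 as carbon monoxide, `[C-:4]#[O+:9]`, drawn with a triple bond between C4 and O9 and with formal charges of minus on carbon and plus on oxygen. The ring opens to the chain of `COc1cccc([C:6](=[O:7])[CH:5]=[C:1]=[O:3])c1`. O7-C6 rises to a double bond, which makes C6 a ketone carbon attached to the methoxyphenyl group. C5-C6 drops to a single bond. C1-C5 rises to a double bond, and C1, as the ketene carbon, carries two double bonds, one to C5 and one to O3. Barriers are heights above the reactant at its lowest located minimum; every structure stays as optimised in the gas phase; a solvent model changes the energy alone; all barriers rest on electronic energies from B3LYP-D3(BJ)/def2-SVP. From the gas phase to a conductor-like polarizable continuum model of acetonitrile this step's barrier goes from 28.5 kcal/mol to 31.9 kcal/mol; that makes a shift of +3.4 kcal/mol. Among the steps counted for the class, 368 in all, the same change of medium shifts the barrier by +3.1 kcal/mol in the median, and by +1.8 kcal/mol to +3.7 kcal/mol in eight of ten; this step, itself counted, lies within that span. For a further step that belongs to this class, add 3.1 kcal/mol to its barrier in the gas phase to estimate the one in the conductor-like model of acetonitrile; the margin on that is 1.3 kcal/mol, the span's greatest distance from the median; the margin speaks of the shift alone and leaves open whether the continuum model is right. On the present step 28.5 kcal/mol plus 3.1 kcal/mol comes out at 31.6 kcal/mol; in the conductor-like model of acetonitrile the calculation finds 31.9 kcal/mol, and that leaves 0.3 kcal/mol, inside the margin; with nothing added the gap would be 3.4 kcal/mol.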